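`C/[CH:4]=[CH:3]/Br.N#Cc1ccc([C:9](=[O:7])[O:2][OH:1])cc1>>C[C@H:4]1[C@H:3](Br)[O:1]1.N#Cc1ccc([C:9]([OH:7])=[O:2])cc1`

`C/[CH:4]=[CH:3]/OC(F)(F)F.N#Cc1ccc([C:9](=[O:7])[O:2][OH:1])cc1>>C[C@H:4]1[C@H:3](OC(F)(F)F)[O:1]1.N#Cc1ccc([C:9]([OH:7])=[O:2])cc1`

As drawn, from left to right, either reaction is an epoxidation of an alkene by a peracid (the Prilezhaev reaction).

The peracid is common to both reactions: a benzene ring carries the peracid group at one position and a cyano group at the opposite position of the ring. The alkene is also built alike in both, a propene with a methyl group on C4 and one substituent on C3. That substituent is the one group that is changed. In the bromo member it is a bromine atom; in the trifluoromethoxy member it is a trifluoromethoxy group, joined to C3 through its own oxygen. It therefore stands directly on a reacting atom, one that acquires a new bond to oxygen.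

The bond changes are the same in the two members. O1, the outer oxygen of the peroxy unit, forms C4-O1 and C3-O1, and C4-C3 drops to a single bond. O1-O2 breaks. O1-H1 breaks and H1-O7 forms, O7 being the carbonyl oxygen on C9. O2-C9 rises to a double bond, and C9-O7 drops to a single bond.

The bromo member gives the epoxide `C[C@@H]1O[C@H]1Br`, and the trifluoromethoxy member gives the epoxide `C[C@@H]1O[C@H]1OC(F)(F)F`. Each epoxide is a three-membered ring of two carbons and one oxygen. The peracid becomes the carboxylic acid `N#Cc1ccc(C(=O)O)cc1`, the same coproduct in both reactions.

The barriers are given in electronic energy, all of them at B3LYP-D3(BJ)/def2-SVP; one set of geometries, from the gas phase, serves both media; the two barriers have the same kind of zero: the separated molecules; a gap is called only where it is larger than 1.0 kcal/mol.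

In the gas phase the calculation gives 12.5 kcal/mol for the bromo member and 10.0 kcal/mol for the trifluoromethoxy member: the two lie 2.5 kcal/mol apart, and the trifluoromethoxy member has the lower barrier.

The bromo member's barrier stands at 11.7 kcal/mol and the trifluoromethoxy member's at 9.1 kcal/mol in a conductor-like polarizable continuum model of toluene; the gap is 2.6 kcal/mol, and the lower barrier is the trifluoromethoxy member's.

Between the gas phase and the conductor-like model of toluene the two barriers move by -0.8 kcal/mol (the bromo member) and -0.9 kcal/mol (the trifluoromethoxy member); the gap between the two, counted as the trifluoromethoxy member's barrier less the bromo member's, changes from -2.5 kcal/mol to -2.6 kcal/mol, by 0.1 kcal/mol.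

Over 549 counted pairs, made of 402 reactions of this class, 0.8 kcal/mol is the median size of a barrier's move and 0.3 kcal/mol that of a gap's; eight of ten gaps move by 0.7 kcal/mol or less; counted over the 388 pairs whose gap is called in the gas phase: the same order in the conductor-like model of toluene in 357, the other order in none, too close to call in 31; the count takes in this pair too.

Where a further pair of the class comes in, the gap in the conductor-like model of toluene is usually found within 0.7 kcal/mol of the gap in the gas phase; the barriers themselves move at least twice as far: 0.8 kcal/mol in the median against 0.3 kcal/mol; the 0.7 kcal/mol comes from the spread of the gaps' moves and says nothing of the error of the continuum model.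

The gap of this pair moves by 0.1 kcal/mol, which lies within the 0.7 kcal/mol that covers eight cases of ten; the order of the two holds, with the trifluoromethoxy member the lower in the gas phase as in the conductor-like model of toluene.

How often such an estimate holds was counted on some computed cases of the class; for further cases it may hold less often.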